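`CN(C)C(=O)[CH:2]=[N+:9]=[N-:8].C[C:4]([N+](=O)[O-])=[CH2:6]`

C2-C4 forms and N8-C6 forms: those are the two new bonds to make here. C2-N9 drops to a single bond and C4-C6 drops to a single bond, and no bond breaks outright. The whole change, with the reacting atoms labelled, is `CN(C)C(=O)[CH:2]=[N+:9]=[N-:8].C[C:4]([N+](=O)[O-])=[CH2:6]>>CN(C)C(=O)[C@@H:2]1[N:9]=[N:8][CH2:6][C@@:4]1(C)[N+](=O)[O-]`.

The molecule that supplies C2, N9 and N8 is `CN(C)C(=O)[CH:2]=[N+:9]=[N-:8]`, a diazo amide. Read along its chain, C2 carries one hydrogen and a dimethylamide group, with the carbonyl carbon of that group bonded straight to C2. Next along the chain comes N9, drawn with a formal plus charge, and at the end stands N8, the terminal nitrogen, drawn with a formal minus charge.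

The other molecule is `[CH2:6]=[C:4](C)[N+](=O)[O-]`, a nitroalkene whose double bond joins C4 and C6. C4 is the substituted end: it carries a methyl group and a nitro group and has no hydrogen. C6 is the bare methylene end, with two hydrogens and nothing else.

The product is `CN(C)C(=O)[C@@H:2]1[N:9]=[N:8][CH2:6][C@@:4]1(C)[N+](=O)[O-]`, a five-membered ring with its atoms in the order C2, N9, N8, C6, C4. N9 and N8 stay joined by a double bond as drawn, now inside the ring, and neither nitrogen carries a formal charge any more. C2 keeps its hydrogen and its dimethylamide group and stands between N9 and C4. C4 keeps its methyl group and its nitro group and stands between C2 and C6. C6 keeps both hydrogens and is now a ring methylene next to N8. The dimethylamide group and the nitro group therefore stand on neighbouring ring carbons. C2 and C4 are both drawn as stereocentres, and every atom of both starting molecules ends up in this one product.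

55 reactions that we have computed ourselves make up a card of this reaction's class: each, as drawn, a 1,3-dipolar cycloaddition of a diazo compound to an alkene, each with a path that joins its two ends; all of them are computed here along the path that bonds the substituted carbon of the alkene to the carbon end of the dipole, pair a diazo compound with a 1,1-disubstituted alkene, and vary in the group on the diazo carbon and in the second group on the carbon that bears a methyl group. Energies are electronic energies at ωB97M-V/def2-TZVP//B3LYP-D3(BJ)/def2-SVP in the gas phase; a barrier counts from the separated molecules. On the card the middle eight tenths of the barriers run from 13.5 kcal/mol to 24.3 kcal/mol, around a median of 18.8 kcal/mol. Tried on its own members, each left out in turn, the median of the others misses the calculated barrier by 3.3 kcal/mol on the mean; 47% of these estimates lie within two kcal/mol. For this reaction the estimate, the median of the other members, is 19.0 kcal/mol. Calculated, the barrier is 14.0 kcal/mol. Among the card's barriers this one lies inside the span that holds eight of ten. The estimate came out 5.0 kcal/mol too high, a miss larger than the card's mean error of 3.3 kcal/mol. At the saddle point, C2-C4: between 2.23 Å and 2.31 Å in eight of ten of the card's reactions, 2.27 Å by the card's estimate, 2.26 Å in the calculation; N8-C6: between 2.04 Å and 2.27 Å in eight of ten of the card's reactions, 2.13 Å by the card's estimate, 2.04 Å in the calculation. By how far its bonds have changed, this is an early transition state.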